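My starting point is the forecaster's first thought on seeing `C[N-:2][N+:8]#[C:6]C(F)(F)F.CCO[CH:3]=[C:4](C)C>>CCO[C@@H:3]1[N:2](C)[N:8]=[C:6](C(F)(F)F)[C:4]1(C)C`: the electronic matching should be strongly polarized. As drawn, from left to right, this step is a 1,3-dipolar cycloaddition of a nitrile imine to an alkene. Partner A is `C[N-:2][N+:8]#[C:6]C(F)(F)F`, which bears N2, C6 and N8, and partner B is `CCO[CH:3]=[C:4](C)C`, which bears C3 and C4.

I read the drawing before I go on. C6 bears the trifluoromethyl group. N2 bears a methyl group. C3 bears the ethoxy group. C4 bears two methyl groups. Two bonds form, C6-C4 and N2-C3. The product has a five-membered ring with N2 and N8 side by side.

Now I follow the forecaster's line of thought step by step. The forecaster reasoned that the trifluoromethyl group would draw density out of partner A and pull its empty orbital down. It reasoned that the ethoxy group would push density into partner B and lift its filled orbital. That filled orbital should sit mainly on C4. The empty orbital should be largest at C6. The forecaster concluded that C6 and C4 would make the main contact. C3 would meet the less electrophilic nitrogen end at N2, and that contact should stay longer. The two methyl groups on C4 should keep C6-C4 from getting too short. The forecaster judged that the polar pairing would pull the barrier down. Those methyl groups should keep it from going lower still. Good pairing and two strong new bonds should make the step strongly exothermic. The saddle point should then come early, with both forming bonds still long. It guessed a value for the barrier and a length for each forming bond.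

That ends the forecast. I turn to the calculation and take the geometry before anything else. I want to know what kind of point I am standing on. The saddle point has a single imaginary frequency of 261i cm-1. The path has a single stage.

One contact at a time now. The carbon-carbon contact comes up. The optimised structure has a C6-C4 distance of 2.29 Å at the transition state. The forecast of 2.22 Å for C6-C4 is 0.07 Å shorter than the calculated value and counts as a hit. I move to the contact between nitrogen and carbon. In the computed geometry I find an N2-C3 distance of 2.71 Å. The forecast of 2.50 Å for N2-C3 is 0.21 Å shorter than the calculated value. I want the end of the path as a yardstick. The ring closes with a C6-C4 distance of 1.53 Å at the product end of the path and an N2-C3 distance of 1.47 Å.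

I need a measure of progress too. For that, by bond order is meant the Wiberg bond order in the IAO basis, by charge the IAO charge, at B3LYP-D3(BJ)/def2-SVP. At the saddle point I write down C6-C4 with a bond order of 0.26 at the transition state and N2-C3 with a bond order of 0.12. I convert those into progress. C6-C4 has covered 27% of the way to its product bond order. N2-C3 has covered 13% of the way to its product bond order. The two forming bonds have made 20% of their change in bond order on average. The blind forecast that the transition state would be early holds: the saddle point is early.

Now the sequence. Along the path N2-C3 lags behind C6-C4. I check the imaginary mode as well. C6-C4 makes up 81% of the stretching of the two forming bonds in the imaginary mode, and N2-C3 makes up 19% of the stretching of the two forming bonds in the imaginary mode. Beside these I note a synchronicity of 0.65 at the transition state.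

I look at the other bonds in the ring. At the saddle point I read C6-N8 with a bond order of 1.94 at the transition state, C4-C3 with a bond order of 1.53 and N2-N8 with a bond order of 1.51.

Next I ask where the electrons go. Partner A has taken up 0.17 e of charge at the transition state, and partner B has given up 0.17 e of charge at the transition state. I check one atom at both points. I set C3 with a charge of 0.02 e at the reactant end of the path beside C3 with a charge of 0.08 e at the transition state.

Which pair of frontier orbitals stands closest? The gap from the HOMO of partner B to the LUMO of partner A at B3LYP-D3(BJ)/def2-SVP, 4.2 eV, is smaller than the gap from the HOMO of partner A to the LUMO of partner B at B3LYP-D3(BJ)/def2-SVP, 7.9 eV.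

Energies are the last question. The level is ωB97M-V/def2-TZVP//B3LYP-D3(BJ)/def2-SVP in the gas phase, the energies are given in electronic energy and a barrier is counted from the separated molecules, unless something else is named. The whole step carries a -74.9 kcal/mol reaction energy at ωB97M-V/def2-TZVP//B3LYP-D3(BJ)/def2-SVP in the gas phase, in electronic energy, between the separate, relaxed molecules of the two sides. What does it cost to distort the partners? The electronic distortion energy of partner A at B3LYP-D3(BJ)/def2-SVP in the gas phase, 12.4 kcal/mol, is larger than that of partner B, 5.9 kcal/mol. The partners in contact bring an electronic interaction energy of -18.4 kcal/mol between the two distorted partners at the transition state at B3LYP-D3(BJ)/def2-SVP in the gas phase. How high is the barrier itself? The barrier in electronic energy above the separated molecules in the gas phase, always with the saddle point and the minima on both sides as optimised at B3LYP-D3(BJ)/def2-SVP, comes to 8.4 kcal/mol at B3LYP/6-31G(d), 8.7 kcal/mol at M06-2X/def2-TZVP, 8.4 kcal/mol at ωB97X-D/def2-TZVP and 7.1 kcal/mol at ωB97M-V/def2-TZVP. The blind forecast of 9.0 kcal/mol for the barrier in electronic energy above the separated molecules at ωB97M-V/def2-TZVP//B3LYP-D3(BJ)/def2-SVP in the gas phase lies 1.9 kcal/mol over the calculated value and counts as a hit.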